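The bonds to be made and broken carry their atom labels in the reaction as drawn: `N#C[CH-:6][NH+:5]=[CH2:8].C[CH3:2]>>C[CH2:2][CH2:8][NH:5][CH2:6]C#N`. The steps classed with this one are steps that start from two molecules, taken from a public data set and computed anew; they share one pattern of bonds with it: a carbon-carbon bond forms, a carbon-hydrogen bond forms, a carbon-hydrogen bond breaks and a carbon-nitrogen double bond becomes a single bond. Membership goes by the changing bonds and by which of them share an atom, not by what else the molecules bear; the largest member has 9 non-hydrogen atoms.

In this step two bonds form, C6-H2 and C8-C2; one breaks, C2-H2; and C8-N5 drops to a single bond. Each of these four bonds shares an atom with the next: H2 joins C6-H2 to C2-H2, C2 joins C2-H2 to C8-C2, and C8 joins C8-C2 to C8-N5. The first molecule, `N#C[CH-:6][NH+:5]=[CH2:8]`, is a chain of C6, N5 and C8. C6 bears the cyano group, one hydrogen and the formal negative charge. N5 bears one hydrogen and the formal positive charge, and is joined to C6 by a single bond. C8, a methylene end, is joined to N5 by the double bond. The second molecule is ethane, `C[CH3:2]`, with no formal charge. Its labelled carbon, C2, bears H2, two further hydrogens and a methyl group. In the product, `C[CH2:2][CH2:8][NH:5][CH2:6]C#N`, C2 and C8 are neighbouring methylene carbons of a propyl chain on N5, a neutral amine nitrogen bearing one hydrogen. C6 is a neutral methylene carbon between N5 and the cyano group, with the former H2 as its second hydrogen.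

In this class two molecules meet at the saddle point; its barriers here are measured from the separated molecules, at B3LYP-D3(BJ)/def2-SVP, on that level's own geometries and harmonic frequencies, each gas ideal at 1 atm, 298.15 K. A Gibbs free energy of activation adds to the electronic barrier the changes in zero-point energy, thermal enthalpy and, times minus the temperature, entropy. In electronic energy the barrier is 40.9 kcal/mol, in free energy 49.8 kcal/mol: this step's correction comes to +8.9 kcal/mol. +10.8 kcal/mol is the entropy term by itself: where two molecules moved and turned freely, one unit does so at the saddle point, and the rest has become vibration. 47 steps of the class are counted: their median correction is +9.7 kcal/mol, and four of five run from +8.0 kcal/mol to +11.7 kcal/mol; this step's correction lies inside that range. With 9.7 kcal/mol added, the electronic barrier met the barrier in free energy within 2.0 kcal/mol in at least four of five counted steps; the same serves for a further step of the class. This step's own sum, 50.6 kcal/mol, misses the computed 49.8 kcal/mol by 0.8 kcal/mol: inside the margin.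

How often such an estimate holds was counted on some computed cases of the class; for further cases it may hold less often.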